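`FC(F)(F)[C:4]([CH:3]=[CH2:2])=[CH2:1].O=C1C=CC(=O)[CH:6]=[C:9]1Cl`

What stands on the reacting atoms? In the open-chain molecule, C4 carries the trifluoromethyl group and is joined to the methylene end C1 and to C3, and C3 leads on to the methylene end C2. On the six-membered ring of the other molecule, C9 carries the chlorine and a ketone carbon, and C6 carries a hydrogen and the second ketone carbon. The whole step reads `FC(F)(F)[C:4]([CH:3]=[CH2:2])=[CH2:1].O=C1C=CC(=O)[CH:6]=[C:9]1Cl>>O=C1C=CC(=O)[C@H:6]2[CH2:2][CH:3]=[C:4](C(F)(F)F)[CH2:1][C@@:9]12Cl`. C2-C6 and C1-C9 form and close a new ring of six atoms. C3-C4 rises to a double bond, and C2-C3, C4-C1 and C6-C9 each drop to a single bond.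

What should such a step cost? The forecaster reasoned that both carbonyl groups and the chlorine pull density from C6-C9. It thought the trifluoromethyl group would weaken the donor ability of the other molecule. The forecaster expected a barrier above that of the parent diene with this same ring partner. And what should it release? The forecaster reasoned that two pi bonds giving way to two new single bonds should release a great deal of energy. It expected the quaternary carbon at C9, the lost ring conjugation and the trifluoromethyl group on the remaining alkene to take some of that back.

Before any number, the convention: energies are given in electronic energy at ωB97M-V/def2-TZVP//B3LYP-D3(BJ)/def2-SVP in the gas phase, unless something else is named, and a barrier is counted from the separated molecules. How high is the saddle point, then? The calculation places it at a 13.3 kcal/mol barrier in electronic energy above the separated molecules at ωB97M-V/def2-TZVP//B3LYP-D3(BJ)/def2-SVP in the gas phase. The blind forecast of 20.0 kcal/mol for the barrier in electronic energy above the separated molecules at ωB97M-V/def2-TZVP//B3LYP-D3(BJ)/def2-SVP in the gas phase was 6.7 kcal/mol too high. For the step as a whole, the computed value is a -48.0 kcal/mol reaction energy in electronic energy between the separate, relaxed molecules of the two sides at ωB97M-V/def2-TZVP//B3LYP-D3(BJ)/def2-SVP in the gas phase. On this second question, the blind forecast of -30.0 kcal/mol for the reaction energy in electronic energy between the separate, relaxed molecules of the two sides at ωB97M-V/def2-TZVP//B3LYP-D3(BJ)/def2-SVP in the gas phase was 18.0 kcal/mol too high.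

Is a bare electronic barrier the number to quote? The first correction brings a 14.7 kcal/mol barrier in electronic energy with zero-point energy above the separated molecules at ωB97M-V/def2-TZVP//B3LYP-D3(BJ)/def2-SVP in the gas phase. Measured against the geometry's own level, going from electronic energy to electronic energy with zero-point energy at B3LYP-D3(BJ)/def2-SVP in the gas phase raises the barrier, counted from the separated molecules, by 1.4 kcal/mol. Next stands a 14.1 kcal/mol barrier in enthalpy above the separated molecules at ωB97M-V/def2-TZVP//B3LYP-D3(BJ)/def2-SVP in the gas phase, and going from electronic energy to enthalpy at B3LYP-D3(BJ)/def2-SVP in the gas phase moves the barrier, counted from the separated molecules, by 0.8 kcal/mol, which counts as about the same. The following question concerns the free energy, which comes out as a 28.7 kcal/mol barrier in free energy (harmonic, 1 atm) above the separated molecules at ωB97M-V/def2-TZVP//B3LYP-D3(BJ)/def2-SVP in the gas phase. Here going from electronic energy to free energy (harmonic, 1 atm) at B3LYP-D3(BJ)/def2-SVP in the gas phase raises the barrier, counted from the separated molecules, by 15.4 kcal/mol.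

Can the soft vibrations be trusted as harmonic? The treatment of low modes after Grimme gives each vibration an entropy between that of a harmonic oscillator and that of a free rotor, the softer vibrations lying closer to the rotor, while zero-point energy and enthalpy stay harmonic. This treatment yields a 29.5 kcal/mol barrier in free energy (low modes after Grimme, 1 atm) above the separated molecules at ωB97M-V/def2-TZVP//B3LYP-D3(BJ)/def2-SVP in the gas phase.

What of the standard state? The harmonic treatment then gives a 26.8 kcal/mol barrier in free energy (harmonic, 1 M) above the separated molecules at ωB97M-V/def2-TZVP//B3LYP-D3(BJ)/def2-SVP in the gas phase. With the low modes treated after Grimme, the calculation arrives at a 27.6 kcal/mol barrier in free energy (low modes after Grimme, 1 M) above the separated molecules at ωB97M-V/def2-TZVP//B3LYP-D3(BJ)/def2-SVP in the gas phase.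

One question remains: what does the method do on unchanged geometries? Side by side, the barrier in electronic energy above the separated molecules in the gas phase, always with the saddle point and the minima on both sides as optimised at B3LYP-D3(BJ)/def2-SVP, comes to 6.2 kcal/mol at B3LYP-D3(BJ)/def2-SVP, 8.3 kcal/mol at PBE0-D3(BJ)/def2-TZVP, 12.5 kcal/mol at ωB97X-D/6-311+G(d,p), 15.4 kcal/mol at ωB97X-D/def2-TZVP and 13.3 kcal/mol at ωB97M-V/def2-TZVP. Taking each against the starting level, in electronic energy in the gas phase, the change from B3LYP-D3(BJ)/def2-SVP to PBE0-D3(BJ)/def2-TZVP//B3LYP-D3(BJ)/def2-SVP raises the barrier, counted from the separated molecules, by 2.1 kcal/mol. Likewise, in electronic energy in the gas phase, the change from B3LYP-D3(BJ)/def2-SVP to ωB97X-D/6-311+G(d,p)//B3LYP-D3(BJ)/def2-SVP raises the barrier, counted from the separated molecules, by 6.3 kcal/mol. And in electronic energy in the gas phase, the change from B3LYP-D3(BJ)/def2-SVP to ωB97X-D/def2-TZVP//B3LYP-D3(BJ)/def2-SVP raises the barrier, counted from the separated molecules, by 9.2 kcal/mol.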